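Before any energy is quoted, what do the drawn structures say? The diene `CCc1ccco1` is a five-membered ring with one oxygen. In its labelled form, `CC[c:4]1o[cH:5][cH:8][cH:7]1`, the ethyl group stands on C4, and C4 is bonded to the ring oxygen. C5, on the other side of that oxygen, carries a hydrogen. C7 and C8 are the two remaining ring carbons, each with a hydrogen. The partner `N#C/[CH:6]=[CH:3]\C#N` is an alkene, and both C6 and C3 bear a cyano group.

What has to change to reach `CC[C@:4]12O[C@H:5]([CH:8]=[CH:7]1)[C@@H:3](C#N)[C@H:6]2C#N`? Two bonds form: C4-C6 is a new bond, and C5-C3 is a new bond. C4-C7 drops to a single bond, C8-C5 drops to a single bond, and C6-C3 drops to a single bond. C7-C8 rises to a double bond. The oxygen stays joined to C4 and C5 and bridges the new carbon framework. At the saddle point the reacting atoms form a ring of six atoms, and its shape is exo.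

A sceptic now asks what a barrier for this step means at all. From where is it counted, in which kind of energy, and on whose geometries? The convention comes before any number: barriers are counted from the separated molecules; unless something else is named they are given in electronic energy, in the gas phase, at B3LYP-D3(BJ)/def2-SVP. The saddle point and the minima on both sides were optimised at that level alone, and every other level is a single point on those structures.

How high is the barrier at each level? For this step, the barrier in electronic energy above the separated molecules in the gas phase, always with the saddle point and the minima on both sides as optimised at B3LYP-D3(BJ)/def2-SVP, comes to 12.5 kcal/mol at B3LYP-D3(BJ)/def2-SVP, 21.1 kcal/mol at B3LYP/6-31G(d), 22.2 kcal/mol at B3LYP/def2-SVP and 14.1 kcal/mol at ωB97M-V/def2-TZVP.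

What do the same levels give for the reaction energy? The geometry's own level yields a reaction energy in electronic energy between the separate, relaxed molecules of the two sides at B3LYP-D3(BJ)/def2-SVP in the gas phase that comes to -7.6 kcal/mol. Next stands a reaction energy in electronic energy between the separate, relaxed molecules of the two sides at B3LYP/6-31G(d)//B3LYP-D3(BJ)/def2-SVP in the gas phase that comes to 0.5 kcal/mol. With the other basis set the calculation returns a reaction energy in electronic energy between the separate, relaxed molecules of the two sides at B3LYP/def2-SVP//B3LYP-D3(BJ)/def2-SVP in the gas phase that comes to 2.2 kcal/mol. The remaining level has a reaction energy in electronic energy between the separate, relaxed molecules of the two sides at ωB97M-V/def2-TZVP//B3LYP-D3(BJ)/def2-SVP in the gas phase that comes to -14.7 kcal/mol.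

How far does each barrier stand from that of the geometry's own level, and in which direction? Taking the levels in the same order, in electronic energy in the gas phase, the change from B3LYP-D3(BJ)/def2-SVP to B3LYP/6-31G(d)//B3LYP-D3(BJ)/def2-SVP raises the barrier, counted from the separated molecules, by 8.6 kcal/mol. For the next level, in electronic energy in the gas phase, the change from B3LYP-D3(BJ)/def2-SVP to B3LYP/def2-SVP//B3LYP-D3(BJ)/def2-SVP raises the barrier, counted from the separated molecules, by 9.7 kcal/mol. And for the remaining one, in electronic energy in the gas phase, the change from B3LYP-D3(BJ)/def2-SVP to ωB97M-V/def2-TZVP//B3LYP-D3(BJ)/def2-SVP raises the barrier, counted from the separated molecules, by 1.6 kcal/mol.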